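`CC(C)Cc1ccc(-[c:9]2[n:4][s:6][c:3](=O)[o:1]2)cc1`

Two bonds have to break, C9-O1 and S6-C3, and none has to be made. Drawn out, the step is `CC(C)Cc1ccc(-[c:9]2[n:4][s:6][c:3](=O)[o:1]2)cc1>>CC(C)Cc1ccc([C:9]#[N+:4][S-:6])cc1.O=[C:3]=[O:1]`.

As drawn, from left to right, this step is a loss of carbon dioxide from a 1,3,4-oxathiazol-2-one to a nitrile sulfide.

The reactant `CC(C)Cc1ccc(-[c:9]2[n:4][s:6][c:3](=O)[o:1]2)cc1` carries a five-membered ring with two carbons, one nitrogen, one oxygen and one sulfur. Going round it, C9 is bonded to N4, N4 to S6, S6 to C3, C3 to O1 and O1 back to C9. C3 also bears a carbonyl oxygen. C9 bears the benzene ring, and the isobutyl group stands para to that ring's link to C9.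

Cutting C9-O1 and S6-C3 leaves two molecules. One is `CC(C)Cc1ccc([C:9]#[N+:4][S-:6])cc1`, where C9 and N4 share a triple bond and S6 is bonded to N4, with a formal plus charge on N4 and a formal minus charge on S6. The other is `O=[C:3]=[O:1]`, which holds C3 and O1 along with the old carbonyl oxygen. In the drawing C3-O1 rises to a double bond.

Open for me: how the two breaking bonds share out the path, and where the transition state stands on it.

Throughout, energies are given in electronic energy at B3LYP-D3(BJ)/def2-SVP in the gas phase, unless something else is named, and a barrier is counted from the minimum at the reactant end of the path. The bond orders are of Wiberg's kind, in the IAO basis.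

Do C9-O1 and S6-C3 change together or one after the other? Along the path C9-O1 changes before S6-C3. Where does each bond reach the midpoint of its change? C9-O1 reaches half of its change at 32% of the stretch of the path in which the bonds change, and S6-C3 reaches half of its change at 48% of that stretch.

The atoms to watch along the path are C9, O1, S6 and C3. At 26% of the stretch of the path in which the bonds change the electronic energy at B3LYP-D3(BJ)/def2-SVP in the gas phase is 26.3 kcal/mol above the minimum at the reactant end of the path, with C9-O1 at 1.79 Å (bond order 0.61), S6-C3 at 2.01 Å (0.77).

Where does the transition state lie? The transition state lies at 48% of the stretch of the path in which the bonds change. The climb to that saddle point comes out as a 33.5 kcal/mol barrier in electronic energy above the minimum at the reactant end of the path at B3LYP-D3(BJ)/def2-SVP in the gas phase. Beside it stands a 41.0 kcal/mol barrier in electronic energy above the minimum at the reactant end of the path at ωB97M-V/def2-TZVP//B3LYP-D3(BJ)/def2-SVP in the gas phase.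

Early or late, then? Judged by how far the bond changes have come, the transition state is late. Which bond has moved on further at that saddle point, C9-O1 or S6-C3? At the transition state, S6-C3 is less advanced than C9-O1.

Then C9-O1 and S6-C3 once more: at 73% of the stretch of the path in which the bonds change the electronic energy at B3LYP-D3(BJ)/def2-SVP in the gas phase is 27.8 kcal/mol above the minimum at the reactant end of the path, with C9-O1 at 2.30 Å (bond order 0.07), S6-C3 at 2.44 Å (0.26).

The point at 73% of that stretch is not the path's end: its energy stands 19.3 kcal/mol above the minimum at the product end of the path. The calculation gives a reaction energy in electronic energy between the minima at the two ends of the path at B3LYP-D3(BJ)/def2-SVP in the gas phase that comes to 8.5 kcal/mol.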